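The ketene `[O:9]=[C:8]=[CH:5][C:4](=[O:7])c1ccccc1` bears a benzoyl group at C5, with C4 as the benzoyl carbon and O7 as its oxygen, and C8 is the ketene carbon. Its partner is an aldehyde in both members: `COC[CH:3]=[O:10]` in the methoxymethyl member and `[O:10]=[CH:3]C(F)(F)F` in the trifluoromethyl member. The two aldehydes differ in the group on C3, the carbonyl carbon, and C3 is itself a reacting atom. The trifluoromethyl group stands directly on C3, and the methoxymethyl group places a methylene between C3 and its oxygen. Two bonds form, O7-C3 and C8-O10, and they close the ring of `COC[C@@H:3]1[O:10][C:8](=[O:9])[CH:5]=[C:4](c2ccccc2)[O:7]1` and of `[O:9]=[C:8]1[CH:5]=[C:4](c2ccccc2)[O:7][C@H:3](C(F)(F)F)[O:10]1`. Along the way C4-C5 rises to a double bond, and O7-C4, C5-C8 and C3-O10 each drop to a single bond.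

From the structures one would expect the attack of O10 on the ketene carbon C8 to be available in both members. The forecaster reasoned that O7 is a fairly weak donor and would bond most easily to a strongly electrophilic C3. A trifluoromethyl group should deplete C3 and lower the accepting orbital of the aldehyde. The methoxymethyl group should leave C3 close to an ordinary aliphatic aldehyde carbon. The forecaster argued that a slight loss of donor ability at O10 would matter less than the gain at C3. It concluded that the trifluoromethyl member would have the lower barrier, and that the large electronic difference at C3 would open a clear gap between the two.

Energies are given in electronic energy at ωB97M-V/def2-TZVP//B3LYP-D3(BJ)/def2-SVP in the gas phase, unless something else is named, and a barrier is counted from the separated molecules. The blind forecast that the trifluoromethyl member would have the lower barrier holds: the barrier in electronic energy above the separated molecules at ωB97M-V/def2-TZVP//B3LYP-D3(BJ)/def2-SVP in the gas phase for the trifluoromethyl member, 1.0 kcal/mol, is lower than that for the methoxymethyl member, 4.1 kcal/mol. On the size of the difference, the blind forecast of 4.0 kcal/mol for the gap by which the trifluoromethyl member would lie below the other, both barriers taken in electronic energy above the separated molecules at ωB97M-V/def2-TZVP//B3LYP-D3(BJ)/def2-SVP in the gas phase, came out 0.9 kcal/mol too large, which counts as a hit. Between the two members, the barrier in electronic energy above the separated molecules at ωB97M-V/def2-TZVP//B3LYP-D3(BJ)/def2-SVP in the gas phase of the trifluoromethyl member lies 3.1 kcal/mol below that of the methoxymethyl member.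

The group varied stands on C3. The next bond to ask about is O7-C3. In the optimised structures, O7-C3 at the transition state of the trifluoromethyl member, 1.99 Å, is shorter than that bond at the transition state of the methoxymethyl member, 2.22 Å. Bond orders are Wiberg bond orders in the IAO basis, at B3LYP-D3(BJ)/def2-SVP. In these terms, the share of its change in bond order that O7-C3 has made at the transition state of the trifluoromethyl member, 26%, is larger than that at the transition state of the methoxymethyl member, 16%.

The other new bond is C8-O10, at the oxygen of the aldehyde. As for its distance, C8-O10 at the transition state of the trifluoromethyl member, 2.14 Å, is longer than that bond at the transition state of the methoxymethyl member, 2.07 Å. In bond order, the share of its change in bond order that C8-O10 has made at the transition state of the methoxymethyl member, 22%, and that at the transition state of the trifluoromethyl member, 18%, are about the same.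

Each member can also be read on its own. For the first, C8-O10 at the transition state of the methoxymethyl member, 2.07 Å, is shorter than O7-C3, 2.22 Å, and for the second, C8-O10 at the transition state of the trifluoromethyl member, 2.14 Å, is longer than O7-C3, 1.99 Å. On the position along the path, the transition state is early in both members.

Where the step ends, the reaction energy in electronic energy between the separate, relaxed molecules of the two sides at ωB97M-V/def2-TZVP//B3LYP-D3(BJ)/def2-SVP in the gas phase for the methoxymethyl member, -33.2 kcal/mol, and that for the trifluoromethyl member, -33.3 kcal/mol, are about the same. At the level of the geometries, the barrier in electronic energy above the separated molecules at B3LYP-D3(BJ)/def2-SVP in the gas phase for the methoxymethyl member, -1.9 kcal/mol, is higher than that for the trifluoromethyl member, -5.3 kcal/mol.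

Does the C8-O10 distance at the transition state go along with the barrier here?

In this pair the lower barrier in electronic energy above the separated molecules at ωB97M-V/def2-TZVP//B3LYP-D3(BJ)/def2-SVP in the gas phase goes with the longer C8-O10 distance at the transition state.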